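`C[C:2](=[O:8])/[C:5](N)=[C:3](\C)O`

One bond has to be made in this step, C3-O8, and none has to be broken outright; three others change their order. In the reactant `C[C:2](=[O:8])/[C:5](N)=[C:3](\C)O` the carbonyl oxygen O8 is doubly bonded to C2, C2 is singly bonded to C5, and C5 is doubly bonded to C3, the carbon that bears a methyl and a hydroxyl group. C5 carries the amino group. When C3-O8 closes, C5-C3 drops to a single bond, C5-C2 rises to a double bond, and C2-O8 drops to a single bond. The product `C[C:2]1=[C:5](N)[C:3](C)(O)[O:8]1` is a ring of four atoms as drawn, made of one oxygen and three carbons, in which C3 now holds two oxygen atoms, the ring oxygen and the hydroxyl oxygen. At the saddle point the reacting atoms O8, C2, C5 and C3 form a ring of four atoms. The saddle point and the minima on both sides of it were optimised at B3LYP-D3(BJ)/def2-SVP in the gas phase, and every other level enters as a single point on those structures.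

How high is the barrier to this ring closure, and what does the closed product cost against the open chain? How much does each answer depend on the level that is asked? A convention is needed at this point: energies are given in electronic energy at B3LYP-D3(BJ)/def2-SVP in the gas phase, unless something else is named, and a barrier is counted from the minimum at the reactant end of the path. At the geometry's own level the calculation finds a barrier of 45.3 kcal/mol in electronic energy above the minimum at the reactant end of the path at B3LYP-D3(BJ)/def2-SVP in the gas phase. For the two ends of the path the same level yields a reaction energy in electronic energy between the minima at the two ends of the path at B3LYP-D3(BJ)/def2-SVP in the gas phase that comes to 33.6 kcal/mol.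

The next level to be asked has another functional and another basis set, and it returns a barrier of 43.9 kcal/mol in electronic energy above the minimum at the reactant end of the path at M06-2X/def2-TZVP//B3LYP-D3(BJ)/def2-SVP in the gas phase. As for the shift, set against B3LYP-D3(BJ)/def2-SVP, M06-2X/def2-TZVP//B3LYP-D3(BJ)/def2-SVP lowers the barrier, counted from the minimum at the reactant end of the path, by 1.4 kcal/mol, both in electronic energy in the gas phase. The product side is described by a reaction energy in electronic energy between the minima at the two ends of the path at M06-2X/def2-TZVP//B3LYP-D3(BJ)/def2-SVP in the gas phase that comes to 26.8 kcal/mol.

The third level keeps that basis set with yet another functional, and the saddle point then stands at a barrier of 41.8 kcal/mol in electronic energy above the minimum at the reactant end of the path at ωB97M-V/def2-TZVP//B3LYP-D3(BJ)/def2-SVP in the gas phase. The ring closure comes with a reaction energy in electronic energy between the minima at the two ends of the path at ωB97M-V/def2-TZVP//B3LYP-D3(BJ)/def2-SVP in the gas phase that comes to 27.1 kcal/mol. For the barrier, set against B3LYP-D3(BJ)/def2-SVP, ωB97M-V/def2-TZVP//B3LYP-D3(BJ)/def2-SVP lowers the barrier, counted from the minimum at the reactant end of the path, by 3.5 kcal/mol, both in electronic energy in the gas phase.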